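I begin with what the forecaster could see: the structures and the bonds that change. It could see no computed number. The step as drawn is `n1(c2c(c(Nc3nnc(o3)C[N:6](CCC)CCC[CH2:1][Br:7])nc(C)n2)c(C)n1)-c1ccc(cc1C)OC>>c1c(c(cc(OC)c1)C)-n1nc(C)c2c(Nc3oc(nn3)C[N+:6]3(CCC)[CH2:1]CCC3)nc(C)nc21.[Br-:7]`. I read the left side. N6 carries a propyl group, a methylene on the oxadiazole ring, and a chain of carbons that ends in C1. C1 carries Br7. I read the right side. The product holds a five-membered ring around a positive nitrogen, beside a bromide ion. So N6-C1 forms and C1-Br7 breaks.

As drawn, the step is a ring closure in which an amine expels bromide from its own chain.

Now the forecast. The forecaster reasoned that N6 would attack C1 from the back side and expel bromide. It reasoned that charge would separate in this step. It argued that in the gas phase only the mutual attraction of the ions and the polarisability of the large framework would stabilise that charge. The forecaster judged this the main ground for the height of the barrier. It thought the tether would let the lone pair of N6 reach C1 with ease. The forecaster reasoned that the methylene on the oxadiazole ring would make N6 a weaker nucleophile than a simple trialkylamine, and that this would raise the barrier. It also thought the large molecule could buffer charge. For the geometry, the forecaster assumed a late transition state because the ion pair should lie high in energy. It expected C1-Br7 to be strongly stretched. It expected N6-C1 to be fairly short, though clearly longer than the final bond. The forecaster thought the tether and the weaker nucleophile should keep N6-C1 from getting any shorter than its figure, but it had the second effect backwards: a weaker nucleophile tends to give a later transition state and a shorter forming bond.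

Now I turn to the calculation.

OrbMol v2 (a neural network potential) supplied the structures and energies. The scale is gas-phase free energy (low modes after Grimme, 298 K, 1 atm), from the starting minimum.

Energies come next. Between the two sides I find a 4.9 kcal/mol reaction energy from one end of the path to the other, where the products stay together as an ion pair. For the climb itself I have a 27.7 kcal/mol barrier. The blind guess of 27.0 kcal/mol for the barrier ended up 0.7 kcal/mol too low. The path was followed from a single initial conformer.

Now the geometry. Wiberg bond orders are those of GFN2-xTB. I note N6-C1 with a bond order of 0.36 at the transition state and C1-Br7 with a bond order of 0.51.

I take the bromine side. The computed structure shows C1-Br7 of length 1.96 Å at the path's start. The next picture gives C1-Br7 measuring 2.56 Å at the transition state. The forecast of 2.52 Å for C1-Br7 was 0.04 Å too short.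

I take the nitrogen side. The new bond stands at an N6-C1 distance of 1.53 Å at the path's end. Then comes an N6-C1 distance of 2.01 Å at the saddle. The forecast of 2.08 Å for N6-C1 came out 0.07 Å too long. The potential stands in for ωB97M-V in def2-TZVPD. The reaction energy is uphill only because nothing solvates the ions in the gas phase: in a polar solvent such a ring closure runs downhill, to the ammonium salt.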